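The forecaster saw the structures and the bonds that change; it saw no number of the calculation. So let us put on the board what it had: `C1CC[CH:5]=[N+:7]([O-:3])C1.C[C:8]#[C:6]c1ccoc1>>C[C:8]1=[C:6](c2ccoc2)[C@H:5]2CCCC[N:7]2[O:3]1`. As drawn, from left to right, this step is a 1,3-dipolar cycloaddition of a nitrone to an alkyne. Partner A is `[O-:3][N+:7]1=[CH:5]CCCC1`, which bears O3, C5 and N7, and partner B is `C[C:8]#[C:6]c1ccoc1`, which bears C6 and C8.

Reading the drawing, we have C5 and O3 as the two ends of the dipole, with N7 between them. On the alkyne, C6 carries the furan ring and C8 carries the methyl group. Two bonds form, C5-C6 and O3-C8, and no bond breaks. A five-membered ring closes through C5, N7, O3, C8 and C6, C5-N7 drops to a single bond, and C6-C8 drops from a triple to a double bond.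

Now we follow the forecaster from these structures alone. The forecaster reasoned that the alkyne would have to bend away from linearity and that the nitrone would have to pyramidalize. The forecaster expected some conjugative stabilization from the furan ring on C6. The forecaster concluded with one figure for the climb above the complex of the two partners. The forecaster reasoned that the forming carbon-carbon bond would be slightly longer because C6 bears the furan ring, and that the carbon-oxygen bond would be a bit shorter. The forecaster judged the reaction appreciably exothermic yet not barrierless, and it concluded that the transition state should be early.

Let us turn to the calculation and take the energy of the climb. The level is ωB97M-V/def2-TZVP//B3LYP-D3(BJ)/def2-SVP in the gas phase, the energies are given in electronic energy and a barrier is counted from the complex of the two partners, unless something else is named. We begin with the cost of the distortion: the 11.6 kcal/mol of electronic energy to distort partner A, the 12.8 kcal/mol of electronic energy to distort partner B and the electronic interaction energy of -19.0 kcal/mol between them add up to the barrier of 5.4 kcal/mol in electronic energy above the separated molecules at B3LYP-D3(BJ)/def2-SVP in the gas phase. Comparing the two partners, the electronic distortion energy of partner B at B3LYP-D3(BJ)/def2-SVP in the gas phase, 12.8 kcal/mol, is larger than that of partner A, 11.6 kcal/mol. For the step itself, the calculation arrives at a 17.9 kcal/mol barrier at ωB97M-V/def2-TZVP//B3LYP-D3(BJ)/def2-SVP in the gas phase, in electronic energy, above the complex of the two partners. The blind forecast of 18.0 kcal/mol for the barrier in electronic energy above the complex of the two partners at ωB97M-V/def2-TZVP//B3LYP-D3(BJ)/def2-SVP in the gas phase came out 0.1 kcal/mol too high, which counts as a hit. The whole path spans a -42.0 kcal/mol reaction energy at ωB97M-V/def2-TZVP//B3LYP-D3(BJ)/def2-SVP in the gas phase, in electronic energy, between the minima at the two ends of the path.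

Next we draw the saddle point, which has a single imaginary frequency of 380i cm-1. Between the alkyne carbon bearing the furan ring and the dipole carbon, the optimised structure has a C5-C6 distance of 2.25 Å at the transition state. The forecast of 2.28 Å for C5-C6 came out 0.03 Å too long, which counts as a hit. The new bond to oxygen shows an O3-C8 distance of 2.03 Å. The forecast of 2.15 Å for O3-C8 came out 0.12 Å too long, which counts as a hit. The finished ring has a C5-C6 distance of 1.53 Å at the product end of the path and an O3-C8 distance of 1.38 Å.

Now we look at the bonds themselves. Bond orders are Wiberg bond orders in the IAO basis and charges are IAO charges, at B3LYP-D3(BJ)/def2-SVP. The saddle point carries C5-C6 with a bond order of 0.30 at the transition state and O3-C8 with a bond order of 0.34. The bonds already present in the partners stand at C5-N7 with a bond order of 1.39, O3-N7 with a bond order of 1.19 and C6-C8 with a bond order of 2.36. Measured against the whole change, C5-C6 stands at 31% of its change in bond order, and O3-C8 stands at 33% of its change in bond order. On average the two forming bonds stand at 32% of their change in bond order. That leaves one question for the board, the position of the saddle point on the path: the blind forecast that the transition state would be early holds: the transition state is early.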